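`CO[c:9]1o[cH:6][cH:1][cH:7]1.N#Cc1cccc([CH:3]=[O:2])c1`

Let us begin with the ring of six reacting atoms, C6, C1, C7, C9, O2 and C3, and write the step as drawn: `CO[c:9]1o[cH:6][cH:1][cH:7]1.N#Cc1cccc([CH:3]=[O:2])c1>>CO[C@@:9]12O[C@@H:6]([CH:1]=[CH:7]1)[C@H:3](c1cccc(C#N)c1)[O:2]2`. As drawn, from left to right, this step is a hetero-Diels-Alder reaction of a diene with a heterodienophile.

Read the labels on the board. C9 carries the methoxy group, and the ring oxygen links C9 to C6. C3 is the carbonyl carbon, it carries the aromatic ring with the cyano group, and O2 is its oxygen. Two new bonds close the ring: C6-C3 forms and C9-O2 forms. C3-O2 drops to a single bond, C6-C1 and C7-C9 drop to single bonds, and C1-C7 rises to a double bond.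

So we have one saddle point to talk about. How high is it? From which starting point do we count? What happens to the number when we keep the geometries and change the method?

We need a convention for the first answer: energies are given in electronic energy at ωB97M-V/def2-TZVP//B3LYP-D3(BJ)/def2-SVP in the gas phase and a barrier is counted from the separated molecules, unless something else is named. This step's numbers are for its exo transition state, which lies above the endo one. For this saddle point we then have a barrier that comes to 14.7 kcal/mol above the separated molecules, in electronic energy at ωB97M-V/def2-TZVP//B3LYP-D3(BJ)/def2-SVP in the gas phase.

Now the starting point. The two partners also form a complex, a minimum at the reactant end of the path. Counting from that complex, the calculation finds a barrier that comes to 19.0 kcal/mol above the complex of the two partners, in electronic energy at ωB97M-V/def2-TZVP//B3LYP-D3(BJ)/def2-SVP in the gas phase. How far apart do the two zeros lie? Counted from the complex of the two partners the barrier in electronic energy at B3LYP-D3(BJ)/def2-SVP in the gas phase is 7.1 kcal/mol higher than counted from the separated molecules. One caution: in a basis of this size each partner borrows the other's basis functions once the two are close, which lowers the complex and the transition state by a few kcal/mol against the separated molecules (basis-set superposition).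

Let us turn to the method and leave every structure where it is. On the geometries optimised at B3LYP-D3(BJ)/def2-SVP, the saddle point's and those of the minima on both sides, the barrier in electronic energy above the separated molecules in the gas phase comes to 13.8 kcal/mol at B3LYP-D3(BJ)/def2-SVP, 20.4 kcal/mol at B3LYP/6-31G(d), 12.3 kcal/mol at B3LYP-D3(BJ)/6-31G(d), 17.2 kcal/mol at B3LYP-D3(BJ)/def2-TZVP and 14.7 kcal/mol at ωB97M-V/def2-TZVP.

We can also set each method against the one that produced the geometries. To begin with, from B3LYP-D3(BJ)/def2-SVP to B3LYP/6-31G(d)//B3LYP-D3(BJ)/def2-SVP the barrier, counted from the separated molecules, rises by 6.6 kcal/mol; both barriers are in electronic energy in the gas phase. Next, from B3LYP-D3(BJ)/def2-SVP to B3LYP-D3(BJ)/6-31G(d)//B3LYP-D3(BJ)/def2-SVP the barrier, counted from the separated molecules, falls by 1.5 kcal/mol; both barriers are in electronic energy in the gas phase. And from B3LYP-D3(BJ)/def2-SVP to B3LYP-D3(BJ)/def2-TZVP//B3LYP-D3(BJ)/def2-SVP the barrier, counted from the separated molecules, rises by 3.4 kcal/mol; both barriers are in electronic energy in the gas phase.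

What does a surrounding continuum do to the barrier? We have two solvents, each with two models. For the first solvent, going from the gas phase to a conductor-like polarizable continuum model of acetonitrile at B3LYP-D3(BJ)/def2-SVP, in electronic energy, moves the barrier, counted from the separated molecules, by 1.0 kcal/mol: the two values count as about the same. With its second model, going from the gas phase to the SMD (solvation model based on density) continuum model of acetonitrile at B3LYP-D3(BJ)/def2-SVP, in electronic energy, moves the barrier, counted from the separated molecules, by 0.9 kcal/mol: the two values count as about the same. For the other solvent, going from the gas phase to a conductor-like polarizable continuum model of toluene at B3LYP-D3(BJ)/def2-SVP, in electronic energy, moves the barrier, counted from the separated molecules, by 0.5 kcal/mol: the two values count as about the same. With its second model, going from the gas phase to the SMD (solvation model based on density) continuum model of toluene at B3LYP-D3(BJ)/def2-SVP, in electronic energy, moves the barrier, counted from the separated molecules, by 0.8 kcal/mol: the two values count as about the same.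

Where does the step lead? The path shows a reaction energy of 8.0 kcal/mol between the minima at the two ends of the path, in electronic energy at B3LYP-D3(BJ)/def2-SVP in the gas phase. We also find a reaction energy of -0.4 kcal/mol between the minima at the two ends of the path, in electronic energy at ωB97M-V/def2-TZVP//B3LYP-D3(BJ)/def2-SVP in the gas phase.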